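`N[CH:8]=[O:1].[OH:2][CH:9]=[CH2:4]`

Two bonds have to be made and one broken: C8-C4 forms, O1-H2 forms, and O2-H2 breaks. The partners are `N[CH:8]=[O:1]`, which brings the carbonyl carbon C8 and its oxygen O1, and `[OH:2][CH:9]=[CH2:4]`, which brings the methylene end C4, the neighbouring carbon C9 and the hydroxyl group on O2 with its hydrogen H2. In the product `N[CH:8]([OH:1])[CH2:4][CH:9]=[O:2]` the former H2 sits on O1. C4-C9 drops to a single bond, C9-O2 rises to a double bond, and C8-O1 drops to a single bond, all in the same step.

Count the atoms that take part: C8, O1, H2, O2, C9 and C4. At the saddle point these reacting atoms form a ring of six atoms.

The saddle point and the minima on both sides of it were optimised at B3LYP-D3(BJ)/def2-SVP in the gas phase. The two other levels are single points on those geometries. As a bench chemist I read a barrier in a paper as one number. How high is this barrier at the level of the geometries? What do the other two levels give for it? How far does the number move when the level is changed?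

A word on conventions comes before any number: unless something else is named, an energy here is an electronic energy at B3LYP-D3(BJ)/def2-SVP in the gas phase, and a barrier is counted from the separated molecules.

For the level of the geometries the calculation gives a barrier of 15.1 kcal/mol in electronic energy above the separated molecules at B3LYP-D3(BJ)/def2-SVP in the gas phase. Next, the calculation gives a barrier of 20.8 kcal/mol in electronic energy above the separated molecules at M06-2X/def2-TZVP//B3LYP-D3(BJ)/def2-SVP in the gas phase. For the remaining level the calculation gives a barrier of 22.0 kcal/mol in electronic energy above the separated molecules at ωB97M-V/def2-TZVP//B3LYP-D3(BJ)/def2-SVP in the gas phase.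

Now the shifts, in the same order of levels. According to the calculation, going from B3LYP-D3(BJ)/def2-SVP to M06-2X/def2-TZVP//B3LYP-D3(BJ)/def2-SVP, in electronic energy in the gas phase, raises the barrier, counted from the separated molecules, by 5.7 kcal/mol. Likewise, going from B3LYP-D3(BJ)/def2-SVP to ωB97M-V/def2-TZVP//B3LYP-D3(BJ)/def2-SVP, in electronic energy in the gas phase, raises the barrier, counted from the separated molecules, by 7.0 kcal/mol.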